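`CCC[C:7]1=[C:5](Cl)[CH2:4][O:6][C:9](=O)[CH2:1]1`

A propyl group sits on C7 and a chlorine atom on C5, the two carbons of the ring double bond. C4 and C1 are methylene carbons, one on each side of that double bond. C4 carries the ring oxygen O6 and C1 carries the carbonyl carbon C9, so the ester group closes the ring between them. The ring holds six atoms. The step as drawn is `CCC[C:7]1=[C:5](Cl)[CH2:4][O:6][C:9](=O)[CH2:1]1>>CCC[C:7]([C:5](Cl)=[CH2:4])=[CH2:1].O=[C:9]=[O:6]`. The step drawn here, read from left to right, is a retro-hetero-Diels-Alder loss of carbon dioxide from a 3,6-dihydro-2-pyranone to a diene. The bonds C1-C9 and C4-O6 break. O6-C9 rises to a double bond, C1-C7 and C5-C4 rise to double bonds, and C7-C5 drops to a single bond. What leaves the ring is the carbonyl carbon with its two oxygens, as `O=C=O`. The chain C1, C7, C5, C4 remains as the diene `[CH2:4]=[C:5](Cl)[C:7](=[CH2:1])CCC`, with the propyl group on C7 and the chlorine atom on C5. Bond orders are Wiberg bond orders in the IAO basis.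

From the structures alone the forecaster reasoned that six electrons would move in a cycle through the ring. It concluded that the path should run in one stage, with a single transition state and no intermediate. The forecaster judged the two breaking bonds to be unequal. The forecaster argued that a stretching C4-O6 would place negative charge on the ester oxygen, where the carbonyl could spread it. It reasoned that cleavage of C1-C9 would leave carbanion-like character on C1 with poor support until the diene had formed. C4-O6 should therefore break ahead of C1-C9. The forecaster pictured two largely broken bonds and a nearly formed diene at the transition state, and it concluded that this point would be late along the path. The forecaster argued that carbon dioxide and a conjugated diene would be a strong driving force, and it reasoned that the good ester in the ring would offset that force. The forecaster reasoned that its barrier figure should reflect the strong heating that expulsion of a small stable molecule from such a ring would demand.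

The path can now be followed from the reactant end, and it needs one energy scale. Unless something else is named, an energy here is an electronic energy at B3LYP-D3(BJ)/def2-SVP in the gas phase, and a barrier is counted from the minimum at the reactant end of the path. On the path the eye goes to the two single bonds that break, and at 2% of the stretch of the path in which the bonds change the electronic energy at B3LYP-D3(BJ)/def2-SVP in the gas phase is 12.7 kcal/mol above the minimum at the reactant end of the path, with C1-C9 at 1.53 Å (bond order 0.94), C4-O6 at 1.59 Å (0.85).

Where does the transition state lie? The transition state comes at 52% of the stretch of the path in which the bonds change. The blind forecast that the transition state would be late does not hold: judged by how far the bond changes have come, the transition state is central. The atoms at the saddle point are the next thing to look at, and at 52% of the stretch of the path in which the bonds change the electronic energy at B3LYP-D3(BJ)/def2-SVP in the gas phase is 39.6 kcal/mol above the minimum at the reactant end of the path, with C1-C9 at 1.75 Å (bond order 0.64), C4-O6 at 2.20 Å (0.28). How high is this point? The climb to it comes out as a barrier of 39.6 kcal/mol in electronic energy above the minimum at the reactant end of the path at B3LYP-D3(BJ)/def2-SVP in the gas phase. Beside it stands a barrier of 45.2 kcal/mol in electronic energy above the minimum at the reactant end of the path at ωB97M-V/def2-TZVP//B3LYP-D3(BJ)/def2-SVP in the gas phase. On the height of the climb, the blind forecast of 39.0 kcal/mol for the barrier in electronic energy above the minimum at the reactant end of the path at B3LYP-D3(BJ)/def2-SVP in the gas phase came out 0.6 kcal/mol too low, which counts as a hit.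

Do the two breaking bonds change together or one after the other? At the transition state, C4-O6 is further along than C1-C9. C4-O6 is half changed at 40% of the stretch of the path in which the bonds change. C1-C9 is half changed at 62% of that stretch. The blind forecast that C4-O6 would change before C1-C9 along the path holds: along the path C1-C9 lags behind C4-O6. As for the form of the path, the forecast that the path would run in one stage holds: along the path the bonds change in one stage.

Beyond the saddle point the same two distances stay the things to watch, and at 74% of the stretch of the path in which the bonds change the electronic energy at B3LYP-D3(BJ)/def2-SVP in the gas phase is 32.4 kcal/mol above the minimum at the reactant end of the path, with C1-C9 at 2.01 Å (bond order 0.30), C4-O6 at 2.36 Å (0.08). The point at 74% of that stretch is not the path's end: its energy stands 32.2 kcal/mol above the minimum at the product end of the path. The step carries a reaction energy in electronic energy between the minima at the two ends of the path at B3LYP-D3(BJ)/def2-SVP in the gas phase that comes to 0.2 kcal/mol.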